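`C[C:4](=O)[O:2]/[CH:1]=[C:9](/c1ccccn1)[C:8](C)=[O:7]>>C[C:4](=O)[O:7]/[C:8](C)=[C:9](/c1ccccn1)[CH:1]=[O:2]`

`C[C:4](=O)[O:2]/[CH:1]=[C:9](/CC#N)[C:8](C)=[O:7]>>C[C:4](=O)[O:7]/[C:8](C)=[C:9](/CC#N)[CH:1]=[O:2]`

The two reactions shown share their class: either one, taken from left to right as drawn, is a 1,5-shift of an acyl group between the two oxygens of an enol ester of a 1,3-dicarbonyl compound.

The 2-pyridyl member and the cyanomethyl member share one labelled frame: C4 is the carbonyl carbon of an acetyl group, C8 carries a methyl group, C1 carries a hydrogen, and C9 is joined to both C1 and C8. The left-hand side of each reaction is an enol ester in which the acetyl group is bonded through O2 to the enol carbon C1, with a ketone carbonyl at C8. The right-hand side is an enol ester in which the acetyl group is bonded through O7 to the enol carbon C8, with an aldehyde carbonyl at C1. In both reactions O7-C4 forms and O2-C4 breaks. C8-C9 and C1-O2 each rise to a double bond, and O7-C8 and C9-C1 each drop to a single bond.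

The one group that differs stands on C9, on the left-hand and the right-hand side alike. In the 2-pyridyl member it is a pyridine ring, joined through the ring carbon next to its nitrogen; in the cyanomethyl member it is a methylene carbon bearing a cyano group. C9 is an atom whose bonds change, as one end of C8-C9 and of C9-C1. It lies two bonds from O2 and two bonds from O7, and it is an end of neither O7-C4 nor O2-C4.

One definition serves both members: right-hand side less left-hand side, taken between the reactant and the product, each at its lowest located minimum; the reaction energies compared are electronic ones, for the gas phase; structures are not part of the comparison: reactants and products are those optimised at B3LYP-D3(BJ)/def2-SVP for both levels; two reaction energies within 1.0 kcal/mol of each other are too close to call; otherwise the more negative one is named as the lower.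

The reaction energies at M06-2X/def2-TZVP are 2.1 kcal/mol (the 2-pyridyl member) and 4.1 kcal/mol (the cyanomethyl member); the 2-pyridyl member's reaction energy is the lower of the two, by 2.0 kcal/mol.

At ωB97M-V/def2-TZVP the 2-pyridyl member shows a reaction energy of 1.7 kcal/mol, the cyanomethyl member one of 3.8 kcal/mol: the 2-pyridyl member is lower in reaction energy by 2.1 kcal/mol.

The difference, the cyanomethyl member's reaction energy less the 2-pyridyl member's, is itself a reaction energy: that of a formal exchange, the cyanomethyl member's reaction run forwards and the 2-pyridyl member's run backwards.

Putting ωB97M-V/def2-TZVP in place of M06-2X/def2-TZVP shifts the 2-pyridyl member's reaction energy by -0.4 kcal/mol and the cyanomethyl member's by -0.3 kcal/mol; with its sign, the difference is +2.0 kcal/mol before and +2.1 kcal/mol after the change, 0.1 kcal/mol apart.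

The count for this class covers 310 pairs built from 234 reactions: a pair's difference changes by a median of 0.2 kcal/mol, against 0.1 kcal/mol for a reaction energy alone, both as sizes; in eight pairs out of ten the change is 0.3 kcal/mol or less; a lower member can be named at M06-2X/def2-TZVP in 93 pairs: at ωB97M-V/def2-TZVP the same member is lower in 84, the other in none, and the call is too close in 9; that count includes this pair.

On a further pair from this class, no correction is applied: the difference at M06-2X/def2-TZVP is taken over at ωB97M-V/def2-TZVP, and eight times out of ten that misses by 0.3 kcal/mol or less; of the 93 ranked pairs the ranking survives in 84; here the difference is no steadier than a single reaction energy, whose median shift is 0.1 kcal/mol against 0.2 kcal/mol; what is measured is the change of level, not the error of either level.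

Held against that rule, this pair's difference changes by 0.1 kcal/mol, within the rule's 0.3 kcal/mol; the ranking is the same both times: the 2-pyridyl member lies lower at M06-2X/def2-TZVP and at ωB97M-V/def2-TZVP.

How often such an estimate holds was counted on some computed cases of the class; for further cases it may hold less often.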